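`C=[CH2:7].C[N:5](O)[N:4]=O`

The ring comes first. Four atoms make it: C7, H7, N5 and N4. I write the reaction out so that I can walk round them: `C=[CH2:7].C[N:5](O)[N:4]=O>>C[NH:5]O.C=[CH:7][N:4]=O`.

Now the partners. On the left, `C=[CH2:7]` has a carbon-carbon double bond, and C7 is one of its two carbons, carrying H7. Beside it stands `C[N:5](O)[N:4]=O`. Its N5 carries a methyl group, a hydroxy group and N4. N4 carries a doubly bonded oxygen. That is the whole of the second molecule.

I walk the ring, bond by bond. C7-H7 breaks. N5-N4 breaks. N5-H7 forms. N4-C7 forms. That makes two bonds broken and two formed. I commit to that count. H7 moves from carbon to nitrogen. N4 moves from N5 to C7. On the right I get `C[NH:5]O`, where N5 holds the methyl group, the hydroxy group and the former H7. I also get `C=[CH:7][N:4]=O`, where C7 carries N4 with its oxygen.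

The drawn structures are settled. Three things stay open. Where on the path does the transition state lie? How high is it? Do the four bonds change together or one after the other? I take them in turn, walking from the reactant end toward the product end.

First the terms. The level is B3LYP-D3(BJ)/def2-SVP in the gas phase and the energies are given in electronic energy, unless something else is named; a barrier is counted from the complex of the two partners. Bond orders are Wiberg bond orders in the IAO basis and charges are IAO charges.

Does the path break into stages? The path has a single stage. Where does the transition state lie? The transition state comes at 56% of the stretch of the path in which the bonds change. Judged by how far the bond changes have come, the transition state is central.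

I stop at that saddle point and look at all four ring bonds in one view. At 56% of the stretch of the path in which the bonds change the electronic energy at B3LYP-D3(BJ)/def2-SVP in the gas phase is 65.0 kcal/mol above the complex of the two partners, with N5-H7 at 1.31 Å (bond order 0.41), N4-C7 at 2.05 Å (0.42), C7-H7 at 1.34 Å (0.43), N5-N4 at 1.92 Å (0.58). How high is the climb? The calculation puts it at a 65.0 kcal/mol barrier in electronic energy above the complex of the two partners at B3LYP-D3(BJ)/def2-SVP in the gas phase. Beside it stands a 73.8 kcal/mol barrier in electronic energy above the complex of the two partners at ωB97M-V/def2-TZVP//B3LYP-D3(BJ)/def2-SVP in the gas phase.

Which has come further at the saddle point, the forming N4-C7 or the breaking N5-N4? At the transition state, N4-C7 is less advanced than N5-N4.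

Now the third question. I set N5-N4 against the other three bonds of the ring. Along the path N5-N4 changes before N5-H7, along the path N5-N4 changes before N4-C7, and along the path N5-N4 changes before C7-H7.

Next I pin down each bond's own place on the path. For the nitrogen-nitrogen link, N5-N4 is half changed at 27% of the stretch of the path in which the bonds change. For the two new bonds, N5-H7 is half changed at 57% of that stretch and N4-C7 is half changed at 60% of that stretch. For the carbon-hydrogen bond, C7-H7 is half changed at 56% of that stretch.

I walk on toward the product end. What I want to see now is what stands between C7 and N4, and what stands between N5 and N4. At 98% of the stretch of the path in which the bonds change the electronic energy at B3LYP-D3(BJ)/def2-SVP in the gas phase is 18.3 kcal/mol above the complex of the two partners, with N5-H7 at 1.02 Å (bond order 0.89), N4-C7 at 1.52 Å (1.00), C7-H7 at 2.45 Å (0.00), N5-N4 at 2.04 Å (0.32). The point at 98% of that stretch is not the path's end: its energy stands 4.8 kcal/mol above the minimum at the product end of the path. The step comes out with a reaction energy of 13.5 kcal/mol in electronic energy between the minima at the two ends of the path at B3LYP-D3(BJ)/def2-SVP in the gas phase.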